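Bonds to make and break in `CCOc1cccc([C:8]#[N+:4][S-:6])c1.Cl[C:2]#[CH:1]>>CCOc1cccc(-[c:8]2[n:4][s:6][cH:1][c:2]2Cl)c1`: C8-C2 forms, S6-C1 forms, and the drawing marks no bond as breaking. One partner is a three-atom chain, C8, N4 and S6, on a benzene ring. C8 is triply bonded to N4, N4 carries a formal positive charge and S6 a formal negative charge, and S6 is terminal, bonded to N4 alone. The benzene ring is attached through C8, and an ethoxy group stands meta to that attachment point. The other partner is chloroethyne, a two-carbon molecule: C2 and C1 are triply bonded, C2 bears the chlorine and C1 bears the one hydrogen. The product holds a new five-membered ring of three carbons, one nitrogen and one sulfur, with the nitrogen and the sulfur as direct neighbours, an isothiazole. In it C8 bears the aryl ring, C2 the chlorine and C1 its hydrogen, while N4 and S6 carry no formal charge. C8-N4 and C2-C1, triple as drawn in the reactants, are now bonds of that ring.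

The numbers of 37 reactions of our own computing, each, as drawn, a 1,3-dipolar cycloaddition of a nitrile sulfide to an alkyne, stand together on a card (a summary in numbers, counted over reactions of one class) of this reaction's class; they all pair a nitrile sulfide with a terminal alkyne; the card takes, of each reaction, the path that bonds the substituted carbon of the alkyne to the carbon end of the dipole. All energies here are electronic, at ωB97M-V/def2-TZVP//B3LYP-D3(BJ)/def2-SVP in the gas phase, and a barrier is measured from the separated molecules. On the card the middle eight tenths of the barriers run from 10.7 kcal/mol to 12.5 kcal/mol, around a median of 11.8 kcal/mol. As an estimate for a member left out, the median of the others has a mean absolute error of 0.6 kcal/mol; for 100% of the members it lies within two kcal/mol. This reaction's own estimate, made without it, is 11.8 kcal/mol. This reaction's own calculation finds a barrier of 12.8 kcal/mol. Against the card's middle eight tenths this barrier lies over the span's upper end. At 1.0 kcal/mol too low, the estimate's miss is larger than the card's mean error of 0.6 kcal/mol. At the saddle point, the card has C8-C2 between 2.38 Å and 2.40 Å in eight of ten reactions and estimates 2.38 Å; calculated: 2.38 Å; the card has S6-C1 between 2.66 Å and 2.68 Å in eight of ten reactions and estimates 2.67 Å; calculated: 2.66 Å.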